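Let us put the step on the board: `C/[C:7]([CH:9]=[C:3](N)N)=[C:5](\C)N>>C[C:7]1=[CH:9][C:3](N)(N)[C:5]1(C)N`. We begin with what sits on the four reacting carbons. C3 carries two amino groups. C5 carries one amino group and one methyl group. C7, next to C5, carries a methyl group, and C9, between C7 and C3, carries a hydrogen. So each end of the chain bears nitrogen, and the two inner carbons bear none.

Reading along the chain, we see C5-C7 and C3-C9 drawn as double bonds and C7-C9 drawn as a single bond, so the left side is a diene with C3 and C5 at its ends. On the right, the same four carbons make a four-membered ring, a cyclobutene. C3-C5 forms; it is the one new bond, and no bond breaks. C3-C9 drops to a single bond, C5-C7 drops to a single bond, and C7-C9 rises to a double bond.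

At the saddle point the reacting atoms form a ring of four atoms. We have that saddle point and the minima on both sides as optimised at B3LYP-D3(BJ)/def2-SVP in the gas phase. Then B3LYP/def2-SVP, M06-2X/def2-TZVP and ωB97M-V/def2-TZVP enter, in that order, as single points on those geometries. How high is the barrier to this ring closure? What number does each single point put on it? And how far does each stand from the number at the level of the geometry?

Unless something else is named, an energy here is an electronic energy at B3LYP-D3(BJ)/def2-SVP in the gas phase, and a barrier is counted from the minimum at the reactant end of the path. We start from the ring closure itself, which has a barrier in electronic energy above the minimum at the reactant end of the path at B3LYP-D3(BJ)/def2-SVP in the gas phase that comes to 50.2 kcal/mol. The first single point gives a barrier in electronic energy above the minimum at the reactant end of the path at B3LYP/def2-SVP//B3LYP-D3(BJ)/def2-SVP in the gas phase that comes to 51.7 kcal/mol. Next on the board we write a barrier in electronic energy above the minimum at the reactant end of the path at M06-2X/def2-TZVP//B3LYP-D3(BJ)/def2-SVP in the gas phase that comes to 52.1 kcal/mol. The third single point brings a barrier in electronic energy above the minimum at the reactant end of the path at ωB97M-V/def2-TZVP//B3LYP-D3(BJ)/def2-SVP in the gas phase that comes to 50.7 kcal/mol.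

Now the reaction energies, in the same order. The ring closure starts this column with a reaction energy in electronic energy between the minima at the two ends of the path at B3LYP-D3(BJ)/def2-SVP in the gas phase that comes to 18.3 kcal/mol. Beneath it we write a reaction energy in electronic energy between the minima at the two ends of the path at B3LYP/def2-SVP//B3LYP-D3(BJ)/def2-SVP in the gas phase that comes to 19.3 kcal/mol. The next entry is a reaction energy in electronic energy between the minima at the two ends of the path at M06-2X/def2-TZVP//B3LYP-D3(BJ)/def2-SVP in the gas phase that comes to 15.5 kcal/mol. The column ends with a reaction energy in electronic energy between the minima at the two ends of the path at ωB97M-V/def2-TZVP//B3LYP-D3(BJ)/def2-SVP in the gas phase that comes to 12.3 kcal/mol.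

Back to the barrier, and now we set each single point against the level of the geometry. In electronic energy in the gas phase, the change from B3LYP-D3(BJ)/def2-SVP to B3LYP/def2-SVP//B3LYP-D3(BJ)/def2-SVP raises the barrier, counted from the minimum at the reactant end of the path, by 1.5 kcal/mol. Likewise, in electronic energy in the gas phase, the change from B3LYP-D3(BJ)/def2-SVP to M06-2X/def2-TZVP//B3LYP-D3(BJ)/def2-SVP raises the barrier, counted from the minimum at the reactant end of the path, by 1.9 kcal/mol. And for the third single point, in electronic energy in the gas phase, the change from B3LYP-D3(BJ)/def2-SVP to ωB97M-V/def2-TZVP//B3LYP-D3(BJ)/def2-SVP moves the barrier, counted from the minimum at the reactant end of the path, by 0.5 kcal/mol, which counts as about the same.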